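The drawing `C1CC1[N+:9](=[CH2:8])[O-:1].COC[N:3]=[CH2:4]>>COC[N:3]1[CH2:8][N:9](C2CC2)[O:1][CH2:4]1` places a cyclopropyl group on N9, the central nitrogen of the nitrone, and a methoxymethyl group on N3, the nitrogen of the imine. On either side of N9 stand the oxygen O1 and the methylene carbon C8; next to N3 stands another methylene carbon, C4, which carries hydrogens alone beyond its double bond to N3.

The step drawn here, read from left to right, is a 1,3-dipolar cycloaddition of a nitrone to an imine.

The nitrone `[CH2:8]=[N+:9]([O-:1])C1CC1` is drawn with a double bond C8-N9, a positive formal charge on N9 and a negative formal charge on O1. The imine `[CH2:4]=[N:3]COC` is uncharged, and the methoxymethyl group reaches N3 through a methylene carbon that bears the ether oxygen. The product `COC[N:3]1[CH2:4][O:1][N:9](C2CC2)[CH2:8]1` is a single uncharged molecule, a saturated five-membered ring of two carbons, two nitrogens and one oxygen. Two new bonds join the two molecules: C8-N3 forms and O1-C4 forms. In the ring, C8 stands between N3 and N9, and C4 between N3 and O1. No atom pair is parted: C8-N9 drops to a single bond, and N3-C4 drops to a single bond. The formal charges on N9 and O1 are gone on the product side.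

All energies are electronic energies in the gas phase; one set of geometries, optimised at B3LYP-D3(BJ)/def2-SVP, serves both levels; reaction energies are differences between the separate, relaxed molecules of the two sides. At B3LYP/def2-SVP this step's reaction energy is -20.0 kcal/mol; at B3LYP-D3(BJ)/def2-SVP it is -26.2 kcal/mol: a shift of -6.2 kcal/mol. In this class, with 73 steps counted, the shift has its median at -7.5 kcal/mol; -8.5 kcal/mol to -6.2 kcal/mol holds eight of ten; among those counted, this step lies at the upper end of that span. Given a further step of the class, the reaction energy at B3LYP-D3(BJ)/def2-SVP is estimated as the one at B3LYP/def2-SVP less 7.5 kcal/mol, allowing 1.3 kcal/mol (how far that span reaches from its median); it is the shift's spread that the margin measures: how near either level comes to the true value is another matter. Worked on this step, -20.0 kcal/mol less 7.5 kcal/mol makes -27.5 kcal/mol; the value computed at B3LYP-D3(BJ)/def2-SVP is -26.2 kcal/mol, 1.3 kcal/mol away, inside the margin; if the 7.5 kcal/mol is left out, the gap comes to 6.2 kcal/mol.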